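The question is which bonds change in `CCC[C:3]#[N+:9][S-:7].CS[C:2](C)=[CH2:5]>>CCC[C:3]1=[N:9][S:7][CH2:5][C@@:2]1(C)SC`, and how high the barrier of this step stands.

C3-C2 and S7-C5 have to be made, and neither partner has a bond that has to be broken outright: C3-N9 goes from a triple bond to a double bond, and C2-C5 drops to a single bond.

The partners show where these changes fall. `CCC[C:3]#[N+:9][S-:7]` is a three-atom chain. C3 carries the propyl group and is joined by the triple bond to N9, which bears a formal plus charge; N9 is joined by a single bond to S7, which bears a formal minus charge and has no other neighbour. The two ends of this chain are therefore C3 and S7. `[CH2:5]=[C:2](C)SC` has its double bond between C2 and C5: C2 carries a methyl group and a methylthio group, and C5 is a terminal methylene with two hydrogens.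

The end C3 meets the substituted carbon C2, and the end S7 meets the methylene carbon C5. C3-C2 and S7-C5 close in the same step, so the three atoms of the chain and the two carbons of the double bond end up in one ring. The product `CCC[C:3]1=[N:9][S:7][CH2:5][C@@:2]1(C)SC` has a five-membered ring that runs C3, N9, S7, C5, C2 and back to C3. In it C3 still carries the propyl group and has a double bond to N9, and the nitrogen-sulfur bond is drawn single, as in the reactant. S7 is now bonded to the methylene carbon C5. C2 bears no hydrogen: its four neighbours are C3, C5, the methyl carbon and the sulfur of the methylthio group, and it is drawn as a stereocentre. Neither formal charge remains in the product.

No structure was relaxed in a solvent: each number there rests on single points at the gas-phase geometries and is set against the gas phase; energies are electronic, at B3LYP-D3(BJ)/def2-SVP, the barrier counted from the complex of the two partners; 0.5 kcal/mol or less counts as about the same.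

The calculation puts the step at a barrier of 16.0 kcal/mol in the gas phase.

Acetonitrile raises the barrier by 2.1 kcal/mol in the conductor-like model and raises it by 2.3 kcal/mol in SMD.

Toluene raises the barrier by 1.1 kcal/mol in the conductor-like model and raises it by 1.3 kcal/mol in SMD.

In the conductor-like model the barrier comes out 1.0 kcal/mol higher in acetonitrile than in toluene.

The charges are IAO charges.

The labelled atoms are, as drawn, C3, N9 and S7 of the three-atom chain and C2 and C5 of the double bond, and at them C3-C2 and S7-C5 form, C3-N9 goes from a triple bond to a double bond, and C2-C5 drops to a single bond.

At the transition state the labelled atoms bear about as much charge, signs aside, as at the reactant end of the path.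

Of every 100 steps computed alike whose labelled atoms bear about as much charge, signs aside, at the transition state, acetonitrile in the conductor-like model lowers the barrier in 47, leaves it about the same in 35 and raises it in 18: this step is one of the 18 with the higher barrier; in SMD acetonitrile raises this step's barrier.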